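To the forecaster the reactant `[CH2:2]=[CH:8][O:4][C@@H:6]([CH:5]=[CH2:1])OC` was an allyl vinyl ether set up for a sigmatropic shift, and it expected the whole change to pass through one cyclic array. The drawn structures say what has to happen. O4 links the vinyl carbon C8 to C6, which also carries the methoxy group and the vinyl unit made of C5 and C1. In the product `CO/[CH:6]=[CH:5]\[CH2:1][CH2:2][CH:8]=[O:4]` O4-C6 breaks and C2-C1 forms. C8-O4 rises to a double bond and C6-C5 rises to a double bond. C2-C8 drops to a single bond and C5-C1 drops to a single bond. The six reacting atoms O4, C8, C2, C1, C5 and C6 form a ring at the transition state, and the path treated here is the one with the boat shape.

The forecaster reasoned that the parent rearrangement would pass through a partly dissociative transition state. It pictured the methoxy group on C6 at the place where positive charge should build up as the carbon-oxygen bond stretches. The forecaster expected this oxygen substituent to steady that charge, and it expected both the breaking and the forming distance to come out stretched beyond those of the parent. For the energy, the forecaster assumed a chair value reduced by the methoxy group, and it expected the boat shape to add a penalty from eclipsing along the forming bond and from a contact between the hydrogens on C8 and C5. On the position of the saddle point, the forecaster judged that one bond would be partly broken while the other would only start to form, so that the transition state should look like neither end of the path.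

The geometry comes before the energy. At this level the saddle point shows 2.51 Å for C2-C1 and 2.06 Å for O4-C6 at the transition state. For reference, the calculation places O4-C6 at 1.43 Å at the reactant end of the path, and it places C2-C1 at 1.54 Å at the product end of the path.

How far has each bond gone at that point? Here bond orders are Wiberg bond orders in the IAO basis and charges are IAO charges, at B3LYP-D3(BJ)/def2-SVP. By that count O4-C6 has made 68% of its change in bond order at the transition state, while C2-C1 has made 26% of its change in bond order. The calculation also finds that along the path C2-C1 lags behind O4-C6, and that along the path the bonds change in one stage. The average is the quantity that speaks to the position of the saddle point: the two forming and breaking bonds have made 47% of their change in bond order on average at the transition state. The charges address the forecaster's idea about C6. At this level the calculation assigns a charge of 0.27 e on C6 at the reactant end of the path and a charge of 0.20 e on C6 at the transition state. The calculation thus does not bear out the guess that positive charge would build up on C6. On the departing oxygen it assigns a charge of -0.36 e on O4 at the reactant end of the path and a charge of -0.48 e on O4 at the transition state.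

For the energies a convention is needed: barriers are counted from the minimum at the reactant end of the path; unless something else is named they are given in electronic energy with zero-point energy, in the gas phase, at B3LYP-D3(BJ)/def2-TZVP//B3LYP-D3(BJ)/def2-SVP. At this level the boat path has a barrier of 22.0 kcal/mol, and the step as a whole comes with a reaction energy of -14.9 kcal/mol between the minima at the two ends of the path at B3LYP-D3(BJ)/def2-TZVP.

The verdicts can now be taken item by item. On the forming bond, the blind forecast of 2.30 Å for C2-C1 at the transition state came out 0.21 Å too short. On the breaking bond, the forecast of 1.98 Å for O4-C6 came out 0.08 Å too short, which counts as a hit. On the character of the saddle point, the blind forecast that the transition state would be central holds: the saddle point is central. On the energy, the blind forecast of 31.0 kcal/mol for the barrier at B3LYP-D3(BJ)/def2-TZVP came out 9.0 kcal/mol too high. For steps of this kind the more reliable ωB97M-V/def2-TZVP puts the barrier about 8 kcal/mol higher than B3LYP-D3(BJ)/def2-TZVP does.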